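How do I read this step from its structures, and what should I allow for its barrier and for that of the next step like it?

Begin with the reaction as drawn: `CN(C)C(=O)[CH2:6][C:1](=O)[N-:7][N+:2](C)(C)C>>CN(C)C(=O)[CH2:6][N:7]=[C:1]=O.C[N:2](C)C`. The reactant is one molecule with two opposite formal charges on neighbouring nitrogens. N7 bears the negative charge and links the acyl carbon C1 to N2. N2 bears the positive charge and carries three methyl groups. C1 also bears a carbonyl oxygen and the methylene carbon C6, and C6 carries the dimethylamide group. The step drawn here, read from left to right, is a Curtius-type rearrangement of an N-acyl aminimide, the carbon group passing from the acyl carbon to nitrogen as the tertiary amine leaves.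

Now follow the bonds between the labelled atoms. The C6-C1 bond breaks, the N7-N2 bond breaks, and the C6-N7 bond forms. The C1-N7 bond rises to a double bond. The new molecule is an isocyanate, in which N7 bears C6 and C1 has two neighbours, N7 and its oxygen. The other product is trimethylamine, with N2 now neutral.

The geometries come from B3LYP-D3(BJ)/def2-SVP; the barriers, electronic energies in the gas phase, count from the reactant at its lowest located minimum. The barrier of this step: 35.0 kcal/mol at B3LYP-D3(BJ)/def2-SVP; 40.0 kcal/mol at ωB97M-V/def2-TZVP; the move, +5.0 kcal/mol. The moves of 33 steps computed alike in its class have the median +3.9 kcal/mol; eight of ten are found in the span from +3.6 kcal/mol to +5.6 kcal/mol: this step lies inside that span. Take the barrier at B3LYP-D3(BJ)/def2-SVP of a next step computed alike and add the median of its class; the barrier at ωB97M-V/def2-TZVP should lie within 1.7 kcal/mol of that: no fewer than eight of ten counted steps lay within the allowance. For this step the sum of 35.0 kcal/mol and the median is 38.9 kcal/mol; the barrier at ωB97M-V/def2-TZVP is 40.0 kcal/mol, 1.1 kcal/mol away, within the allowance; without the median the distance is 5.0 kcal/mol. This step is itself among the 33 steps counted.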